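`C1COC([C:5]#[N+:7][S-:1])O1.CS[CH:2]=[CH2:8]>>CS[C@@H:2]1[C:5](C2OCCO2)=[N:7][S:1][CH2:8]1`

`Fc1ccccc1[C:5]#[N+:7][S-:1].CS[CH:2]=[CH2:8]>>CS[C@@H:2]1[C:5](c2ccccc2F)=[N:7][S:1][CH2:8]1`

Read from left to right, both reactions drawn here are of one class: each is a 1,3-dipolar cycloaddition of a nitrile sulfide to an alkene.

The two reactions differ at one place, the group on C5: a 1,3-dioxolan-2-yl group in the 1,3-dioxolan-2-yl member, a 2-fluorophenyl group in the 2-fluorophenyl member. The 1,3-dioxolan-2-yl group is a saturated five-membered ring with two oxygens, attached through the carbon that stands between them. The 2-fluorophenyl group is a benzene ring with fluorine on the carbon adjacent to the point of attachment. In both members the nitrile sulfide is the chain C5, N7, S1, with a triple bond between C5 and N7, a formal positive charge on N7 and a formal negative charge on S1. The partner is the same in both: an alkene whose C2 bears a methylthio group and whose C8 is a methylene end. C5-C2 forms and S1-C8 forms, and no bond breaks outright. C5-N7 drops to a double bond, and C2-C8 drops to a single bond. The varied group therefore sits directly on an atom that forms a new bond. Each product is a neutral five-membered ring of one sulfur, one nitrogen and three carbons. Around it run S1, N7, C5, C2 and C8. C5 keeps the varied group, and C2 keeps the methylthio group and is drawn as a stereocentre.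

At 1.0 kcal/mol or less a gap counts as too close to call; no structure is optimised anew for either level: the geometries are those of B3LYP-D3(BJ)/def2-SVP; a barrier means, for both members, the height above the separated molecules; the barriers are told in electronic energy, in the gas phase.

The 1,3-dioxolan-2-yl member's barrier stands at 2.9 kcal/mol and the 2-fluorophenyl member's at 6.1 kcal/mol at B3LYP-D3(BJ)/def2-SVP; the 1,3-dioxolan-2-yl member's is the lower by 3.2 kcal/mol.

At B3LYP-D3(BJ)/def2-TZVP the calculation gives 6.5 kcal/mol for the 1,3-dioxolan-2-yl member and 9.6 kcal/mol for the 2-fluorophenyl member; the gap is 3.1 kcal/mol, and the lower barrier is the 1,3-dioxolan-2-yl member's.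

From B3LYP-D3(BJ)/def2-SVP to B3LYP-D3(BJ)/def2-TZVP the 1,3-dioxolan-2-yl member's barrier moves by +3.6 kcal/mol and the 2-fluorophenyl member's by +3.5 kcal/mol; with its sign, as the 2-fluorophenyl member's barrier less the 1,3-dioxolan-2-yl member's, the gap reads +3.2 kcal/mol and then +3.1 kcal/mol: a move of 0.1 kcal/mol.

Among 522 counted pairs that 364 reactions of the class form, barriers move by 2.7 kcal/mol in the median, gaps by 0.4 kcal/mol, each taken without its sign; in eight of ten pairs the gap moves by 0.8 kcal/mol at most; of the 284 pairs whose gap is called at B3LYP-D3(BJ)/def2-SVP, the order is kept at B3LYP-D3(BJ)/def2-TZVP by 254, turned round by none and too close to call for 30; the count holds this pair too.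

Where a further pair of the class comes in, the estimate of the gap at B3LYP-D3(BJ)/def2-TZVP is the gap at B3LYP-D3(BJ)/def2-SVP, to within 0.8 kcal/mol in eight cases of ten; a single barrier is another matter: its median move, 2.7 kcal/mol, is at least twice the gap's, 0.4 kcal/mol; the 0.8 kcal/mol comes from the spread of the gaps' moves and holds nothing of the error of either level.

Worked on this pair: a move of 0.1 kcal/mol, within the 0.8 kcal/mol that eight of ten keep; the pair's order holds: the 1,3-dioxolan-2-yl member has the lower barrier at B3LYP-D3(BJ)/def2-SVP and at B3LYP-D3(BJ)/def2-TZVP.

How often such an estimate holds was counted on some computed cases of the class; for further cases it may hold less often.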